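`CC[C@@:5]1(C2CC2)[CH2:7][C:1](=O)[O:6]1>>CC[C:5](C1CC1)=[CH2:7].O=[C:1]=[O:6]`

`CC[C@:5]1(C2CCC2)[CH2:7][C:1](=O)[O:6]1>>CC[C:5](C1CCC1)=[CH2:7].O=[C:1]=[O:6]`

Each of the two reactions drawn here, read from left to right, is a loss of carbon dioxide from a beta-lactone ([2+2] cycloreversion to an alkene).

The one change between the two structures is the group on C5: a cyclopropyl group in the cyclopropyl member, a cyclobutyl group in the cyclobutyl member. The cyclopropyl group is a ring of three carbons, the cyclobutyl group a ring of four. Each starting molecule is a beta-lactone, which on the drawing means a four-membered ring of three carbons and one oxygen. Walking round that ring from the carbonyl carbon C1, you meet the ring oxygen O6, then C5, then the methylene carbon C7, which is bonded back to C1. C5 carries no hydrogen: its four neighbours are O6, C7, an ethyl group and the ring group that varies. In both reactions two bonds of the lactone ring break, C7-C1 and C5-O6. C7-C5 rises to a double bond, and O6-C1 rises to a double bond. The varied group therefore stands directly on a reacting atom, one that loses its bond to oxygen. The products are carbon dioxide, made up of C1, O6 and the carbonyl oxygen, and an alkene whose methylene end C7 is double-bonded to C5. The ethyl group and the varied group stay on C5, with their rings intact as drawn.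

One set of geometries, from B3LYP-D3(BJ)/def2-SVP, serves both levels; the kind of energy and the medium stay the same throughout: electronic energy, in the gas phase; which barrier is the lower is said only for gaps over 1.0 kcal/mol; the two barriers have one kind of zero: the reactant at its lowest located minimum.

The cyclopropyl member's barrier stands at 35.7 kcal/mol and the cyclobutyl member's at 37.0 kcal/mol at M06-2X/def2-TZVP: the two lie 1.3 kcal/mol apart, and the cyclopropyl member has the lower barrier.

For the cyclopropyl member the barrier at ωB97M-V/def2-TZVP is 35.6 kcal/mol, for the cyclobutyl member it is 36.8 kcal/mol: the two lie 1.2 kcal/mol apart, and the cyclopropyl member has the lower barrier.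

The barriers move by -0.1 kcal/mol for the cyclopropyl member and by -0.2 kcal/mol for the cyclobutyl member between M06-2X/def2-TZVP and ωB97M-V/def2-TZVP; the cyclobutyl member's barrier less the cyclopropyl member's makes a gap of +1.3 kcal/mol before the change and of +1.2 kcal/mol after, a move of 0.1 kcal/mol.

For the 196 pairs counted in this class, which 106 reactions make up, the sizes of the moves have these medians: 0.6 kcal/mol for a barrier, 0.3 kcal/mol for a gap; for eight of ten gaps the move is 0.5 kcal/mol or less; counted over the 145 pairs whose gap is called at M06-2X/def2-TZVP: the same order at ωB97M-V/def2-TZVP in 139, the other order in none, too close to call in 6; the count holds this pair too.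

Turning to a further pair of the class, the estimate of the gap at ωB97M-V/def2-TZVP is the gap at M06-2X/def2-TZVP, to within 0.5 kcal/mol in eight cases of ten; against a gap's 0.3 kcal/mol, a barrier's own median move is 0.6 kcal/mol: twice as much or more; none of these numbers says how accurate either level is.

This pair's own move of the gap, 0.1 kcal/mol, lies within the 0.5 kcal/mol of eight in ten; the order of the two holds, with the cyclopropyl member the lower at M06-2X/def2-TZVP as at ωB97M-V/def2-TZVP.

How often such an estimate holds was counted on some computed cases of the class; for further cases it may hold less often.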